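Look at which groups sit at the reacting atoms in this drawing: `C[C:1]1=[CH:9][CH:8]=[C:2](c2ccco2)[CH2:6][S:7](=O)(=O)[CH2:4]1>>C[C:1](/[CH:9]=[CH:8]\[C:2](c1ccco1)=[CH2:6])=[CH2:4].O=[S:7]=O`. The step drawn here, read from left to right, is a cheletropic loss of sulfur dioxide from a 2,7-dihydrothiepine 1,1-dioxide to a hexa-1,3,5-triene whose middle double bond is cis along the chain. What do you have on the left? One molecule, a ring of seven atoms: six carbons and one sulfur. Where does the change happen? S7 carries two oxygens and is bonded to two methylene carbons, C4 and C6. The methyl group sits on C1, the carbon next to C4. The furan ring sits on C2, the carbon next to C6, and it is joined through the ring carbon beside its oxygen. And C8 and C9, between C1 and C2? Each bears one hydrogen.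

What is gone on the right? Two bonds break: C4-S7 and C6-S7. What is new? No bond forms between atoms that were apart on the left. The carbons do change as drawn, though: C1-C4 rises to a double bond, C6-C2 rises to a double bond, and C8-C9 rises to a double bond, while C9-C1 drops to a single bond and C2-C8 drops to a single bond.

What stands on the right, then? Two molecules. One is the open chain `[CH2:4]=[C:1](C)/[CH:9]=[CH:8]\[C:2](=[CH2:6])c1ccco1`, six carbons running from C4 to C6, with a methylene end at each. The other is sulfur dioxide, `O=[S:7]=O`, made of S7 and its two oxygens.

Throughout this class one molecule becomes two; for both reaction energies the reactant side's energy is taken off the product side's: a difference between the separate, relaxed molecules of the two sides; the level is B3LYP-D3(BJ)/def2-SVP in the gas phase, for geometries and harmonic frequencies too; free energies are for ideal gases at 298.15 K, each species at 1 atm. In electronic energy the reaction energy is 21.6 kcal/mol, in free energy 3.4 kcal/mol: this step's correction comes to -18.2 kcal/mol. The entropy term alone comes to -15.4 kcal/mol: two molecules move and turn freely where one did, and what was vibration is now free motion; beside the entropy term stands -2.8 kcal/mol of zero-point energy and thermal enthalpy. Over 8,144 computed steps of every class in which one molecule becomes two (up to 24 non-hydrogen atoms), -15.1 kcal/mol is the median correction, and from -17.1 kcal/mol to -13.3 kcal/mol lie four in five; for a similar step of a class not counted here: take 15.1 kcal/mol off its electronic reaction energy; margin 2.0 kcal/mol. The margin is too narrow for some kinds of splitting, though, which take off about 18 kcal/mol. Within the class, over 137 counted steps, the correction has its median at -18.0 kcal/mol; -18.7 kcal/mol to -17.6 kcal/mol holds four of five; the step told here stands inside that range. On a further step of the class the estimate of the reaction energy in free energy is its electronic reaction energy less 18.0 kcal/mol, give or take 0.7 kcal/mol, as far as that range reaches from the median; a margin here is on the correction alone, not on the reaction energy's own accuracy. Worked on this step, the rule by the count of molecules gives 6.5 kcal/mol; computed: 3.4 kcal/mol; 3.1 kcal/mol apart, outside the count's margin of 2.0 kcal/mol. The class's rule on this step: 21.6 kcal/mol less 18.0 kcal/mol gives 3.6 kcal/mol, 0.2 kcal/mol from the computed 3.4 kcal/mol, inside the class's margin of 0.7 kcal/mol; the nearer estimate is the class's.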